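The step as drawn is `CC(C)C/[C:8](=[N:7]\C)[O:4][C:2](C)=O>>CC(C)C[C:8]([N:7](C)[C:2](C)=O)=[O:4]`. The step drawn here, read from left to right, is a Mumm rearrangement. On the reactant side C8 bears an isobutyl group through its methylene carbon and N7 bears a methyl group, and O4 carries an acetyl group whose carbonyl carbon is C2. That molecule is an open-chain isoimide: C8 is double-bonded to N7 and single-bonded to O4, and N7, C8, O4 and C2 form an unbranched run of atoms, with O4 as the link between the two carbons C8 and C2. N7 has two neighbours in this structure, and it is the atom that receives a new bond. The product is an open-chain imide, in which N7 stands between two carbonyl carbons, C8 and C2. N7 has three neighbours there, C2 among them. One molecule stands on each side, built from the same atoms. N7-C2 forms, a new bond from the nitrogen to the acetyl carbon. O4-C2 breaks, and O4 is left bonded to C8 alone. C8-O4 rises to a double bond, and C8-N7 drops to a single bond. O4, with two neighbours in the reactant, is a carbonyl oxygen in the product. In this class one molecule becomes another; geometries, harmonic frequencies and energies are all computed at B3LYP-D3(BJ)/def2-SVP in the gas phase; a reaction energy here is the product side's energy less the reactant side's, taken between the reactant and the product, each at its lowest located minimum. This step's reaction energy is -18.5 kcal/mol in electronic energy and -17.6 kcal/mol with zero-point energy: a correction of +0.9 kcal/mol. Zero-point energy is what vibrations hold even at absolute zero; no molecule is gained or lost here, so the correction reflects stiffer or softer vibrations, not more or fewer of them. Whatever the class, over 14,077 computed steps in which one molecule becomes another, the largest with 26 non-hydrogen atoms, the corrections have their median at 0.0 kcal/mol; -0.9 kcal/mol to +1.8 kcal/mol holds four in five; without a class to go by, the estimate is the electronic reaction energy itself, give or take 1.8 kcal/mol. Narrowed to this class (147 counted steps) the median correction is +0.9 kcal/mol and four in five fall between +0.4 kcal/mol and +1.1 kcal/mol; this step lies inside that range. The finer rule puts the reaction energy with zero-point energy of a further step of the class at its electronic reaction energy plus 0.9 kcal/mol, margin 0.5 kcal/mol, as far as that range reaches from the median; the two margins come from how far the corrections scatter; the error of the level itself is in neither. On this step the coarser rule adds nothing: -18.5 kcal/mol against -17.6 kcal/mol computed, 0.9 kcal/mol apart, inside the coarser rule's margin of 1.8 kcal/mol. With the class's median, -18.5 kcal/mol plus 0.9 kcal/mol, the estimate for this step, -17.6 kcal/mol, meets the computed value to the tenth; of the two the class's rule lands nearer.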